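In `CO[C:7](C)=[C:9]=O.c1csc([CH:4]=[O:5])c1>>CO[C@@:7]1(C)[C:9](=O)[O:5][C@@H:4]1c1cccs1` the bonds to make are C7-C4 and C9-O5, and the bonds that give up order are C7-C9 and C4-O5. The step drawn here, read from left to right, is a [2+2] cycloaddition of a ketene with a carbonyl compound to a beta-lactone.

Reading this the way I read any scheme, I take the two partners one at a time. The ketene is `CO[C:7](C)=[C:9]=O`. Its C9 has just two neighbours, C7 and the ketene oxygen, with a double bond to each. Its C7 is the substituted end: a methoxy group and a methyl group sit on it, and it carries no hydrogen. The other partner is an aldehyde of thiophene, `c1csc([CH:4]=[O:5])c1`. Its C4 is the aldehyde carbon, holding one hydrogen and the thiophene ring, which is joined through the ring carbon next to sulfur. O5 is the aldehyde oxygen, bonded only to C4.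

Now the connections. C7-C4 is a new bond between the substituted ketene carbon and the aldehyde carbon. C9-O5 is a new bond between the central ketene carbon and the aldehyde oxygen. C7-C9 drops to a single bond, and C4-O5 drops to a single bond. The ketene oxygen stays on C9 and becomes the carbonyl oxygen of the product, and its bond to C9 stands outside the list of bonds that change.

The product is `CO[C@@:7]1(C)[C:9](=O)[O:5][C@@H:4]1c1cccs1`, a lactone with a four-membered ring. Walking round that ring from C7, one passes C9, O5 and C4, then comes back to C7 along the new carbon-carbon bond. In the product C7 has four neighbours: the methoxy oxygen, the methyl carbon, C9 and C4. C4 also has four: its hydrogen, the thiophene ring, O5 and C7. Both carbons are drawn as stereocentres with a defined configuration. The methoxy group, the methyl group and the thiophene ring come through the step as drawn, with none of their own bonds on the list.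

A bond's progress is the share made of its change in Wiberg bond order from end to end of the path; the energies, electronic, in the gas phase, at B3LYP-D3(BJ)/def2-SVP, count from the complex of the two partners. The barrier comes to 16.6 kcal/mol, the reaction energy to -28.9 kcal/mol. At the saddle point C7-C4 measures 2.72 Å (bond order 0.12) and C9-O5 measures 1.83 Å (bond order 0.39). There the two forming bonds have come 25% of their way on the mean; in its class, 342 steps computed alike, the median is 34% and eight of ten lie between 29% and 41%: this step lies under the lower end of that span. Cut in two at their median reaction energy, -30.7 kcal/mol, these steps part so: the more downhill half has its saddle points at a median of 32%, the other half at 36%: 4 points apart, the more downhill half the less far along, but step by step the tie is weak (a correlation of +0.33 between reaction energy and progress; under +0.50): in this class the two halves do not part clearly; this step is of the less downhill half. Three classes computed alike, in the order of their median reaction energies, each with that median and with the median of how far the bonds have come at its saddle points: a 1,3-dipolar cycloaddition of an azide to an alkyne, 145 steps: -66.6 kcal/mol, 22%; this step's class, 342 steps: -30.7 kcal/mol, 34%; an electrocyclic ring opening of a cyclobutene, 210 steps: -9.5 kcal/mol, 45%. Eight of ten or more of the steps of this step's class keep within 7 points of its median; allow for as much on a next step of the class.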